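A: Here is the step as drawn: `c1(c(Cl)cccc1)OC[C@@H]1N(CCC1)c1cc[n:1]c2c1nsn2.C[CH2:9][Br:8]>>C([C@H]1CCCN1c1cc[n+:1]([CH2:9]C)c2c1nsn2)Oc1c(Cl)cccc1.[Br-:8]`. In the substrate, N1 is an unsubstituted ring nitrogen of a six-membered ring. That ring is fused to a five-membered ring holding two nitrogens and a sulfur, and one neighbour of N1 is a fusion carbon of that ring. The other neighbour of N1 is a ring carbon bearing one hydrogen. Across the six-membered ring from N1 sits the pyrrolidine nitrogen, and its ring carries the chlorinated aryl ether side chain.

B: And the other partner?

A: In the bromoethane, C9 bears a methyl group, two hydrogens and Br8.

B: Which bonds change?

A: N1-C9 forms and C9-Br8 breaks. In the product, N1 carries a formal positive charge and Br8 is a bromide anion.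

A: The change drawn is a halide displacement at carbon by a pyridine-type ring nitrogen.

B: How long are the two bonds at the saddle point, and what are their bond orders? Which partner gives up charge there? And what is the barrier? Take the breaking bond in the reactant.

A: The bromoethane has C9-Br8 measuring 1.96 Å at the reactant end of the path. The saddle point shows lengths of 1.96 Å for N1-C9 and 2.57 Å for C9-Br8 at the saddle point. The product has N1-C9 of length 1.48 Å in the path's last minimum.

B: What about the bond orders at the saddle point?

A: A note on terms: the charges and the Wiberg bond orders were computed with GFN2-xTB. The computation yields N1-C9 with a bond order of 0.41 at the saddle point, beside C9-Br8 with a bond order of 0.43.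

B: Which way does charge flow between the partners?

A: The substrate has given up charge at the saddle point, and the bromoethane has taken up charge at the transition state.

B: Now the height.

A: For energies, take the setting: gas-phase free energy (low modes treated after Grimme, 1 atm and 298 K), with barriers counted from the separate molecules, unless said otherwise. Behind both geometries and energies stands OrbMol v2, which is a neural network potential. This step comes out with a 37.6 kcal/mol barrier. One starting conformer lies behind the barrier. The potential approximates ωB97M-V with def2-TZVPD.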